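The step, for later: `C[N+:5](C)([C@@H:7](c1ccccc1)[CH:8]=[CH2:3])[O-:9]>>C[N:5](C)[O:9][CH2:3]/[CH:8]=[CH:7]/c1ccccc1`. On the left, O9 sits on N5 with a formal minus charge against the formal plus charge of N5, two methyl groups complete that nitrogen, and C7, the carbon bonded to it, bears a phenyl group and a vinyl group whose inner carbon is C8 and whose terminal methylene is C3. The step drawn here, read from left to right, is a [2,3]-Meisenheimer rearrangement of an allylic amine oxide. One molecule stands on each side, and both hold the same atoms. The new bond on the right is C3-O9, joining the oxygen to that terminal methylene. C7-N5 is gone, and the nitrogen has no bond left to the carbon bearing the phenyl group. The drawing also shifts the double bond: C3-C8 drops to a single bond and C8-C7 rises to a double bond, which puts the alkene next to the phenyl ring. The right side is neutral at every atom, the formal charges on N5 and O9 having disappeared, and O9 now links N5 to C3. C7 is a stereocentre on the left and an alkene carbon on the right, and the new alkene is drawn trans, with the phenyl group and C3 on opposite sides of it. A single level serves throughout, B3LYP-D3(BJ)/def2-SVP in the gas phase, for geometries and harmonic frequencies too; both reaction energies are taken between the reactant and the product, each at its lowest located minimum, the reactant side's energy being taken off the product side's; the class is one in which one molecule becomes another; for the free energies every species is an ideal gas at 1 atm and 298.15 K; the entropy term is minus the temperature times the change of entropy, product side less reactant side, a plus sign for entropy lost. The electronic reaction energy of this step, -18.4 kcal/mol, becomes -20.4 kcal/mol in free energy: the correction amounts to -2.0 kcal/mol. This correction is made of +0.2 kcal/mol in zero-point energy and thermal enthalpy and -2.2 kcal/mol in the entropy term. Leaving the class aside and counting all 17,607 computed steps in which one molecule becomes another, none larger than 26 non-hydrogen atoms, the corrections have their median at +0.1 kcal/mol; -1.6 kcal/mol to +3.1 kcal/mol holds four in five; for any such step of a class not counted here the rule by the count of molecules lets the electronic reaction energy stand as the estimate; margin 3.0 kcal/mol. Taken by itself, this class has 91 counted steps with a median correction of -1.8 kcal/mol, and -2.5 kcal/mol to -1.0 kcal/mol holds four in five; this step's own correction lies inside that range. On a further step of the class the estimate of the reaction energy in free energy is its electronic reaction energy less 1.8 kcal/mol, with a margin of 0.8 kcal/mol, that range's farthest reach from its median, which covers at least four in five of the counted steps; the two margins come from how far the corrections scatter; the error of the level itself is in neither. On this step the rule by the count of molecules adds nothing: -18.4 kcal/mol against -20.4 kcal/mol computed, 2.0 kcal/mol apart, inside the count's margin of 3.0 kcal/mol. By the class's median, -18.4 kcal/mol less 1.8 kcal/mol, the estimate for this step is -20.2 kcal/mol: a gap of 0.2 kcal/mol to the computed -20.4 kcal/mol, inside the class's margin of 0.8 kcal/mol; on this step the class's rule is the closer of the two.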